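Student: If a paper quotes a barrier for the cycloaddition of `[CH2:8]=[CH:3]/[CH:5]=[CH:2]/C` with `[CH2:4]=[CH:7][N+](=O)[O-]`, how far does that number depend on the level named beside it?

Tutor: Let us begin with the ring in which the bonds change. At the saddle point the reacting atoms C2, C5, C3, C8, C4 and C7 form a ring of six atoms, and the approach is the endo one. With labels the step is `C/[CH:2]=[CH:5]/[CH:3]=[CH2:8].O=[N+]([O-])[CH:7]=[CH2:4]>>C[C@@H:2]1[CH:5]=[CH:3][CH2:8][CH2:4][C@@H:7]1[N+](=O)[O-]`. Read off the drawing what has to happen. Two bonds form: C8-C4 is a new bond between the methylene ends of the two molecules, and C2-C7 is a new bond between the carbon that bears the methyl group and the carbon that bears the nitro group. Inside the diene, C3-C5 rises to a double bond, while C8-C3 drops to a single bond and C5-C2 drops to a single bond. In the nitroalkene, C4-C7 drops to a single bond. The product `C[C@@H]1C=CCC[C@@H]1[N+](=O)[O-]` is a six-membered carbocycle with methyl and nitro groups on neighbouring carbons.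

The saddle point and the minima on both sides were optimised at B3LYP-D3(BJ)/def2-SVP; every other level is a single point on those structures. How high is the barrier at the geometry's own level, and what does each other level make of it?

An energy needs a convention, and here barriers are counted from the separated molecules; unless something else is named they are given in electronic energy, in the gas phase, at B3LYP-D3(BJ)/def2-SVP. The optimisation level yields a barrier in electronic energy above the separated molecules at B3LYP-D3(BJ)/def2-SVP in the gas phase that comes to 5.7 kcal/mol. Beside it stands a reaction energy of -48.4 kcal/mol in electronic energy between the separate, relaxed molecules of the two sides at B3LYP-D3(BJ)/def2-SVP in the gas phase.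

Now keep the basis set and exchange the functional. What does the step look like then? One such single point has a barrier in electronic energy above the separated molecules at PBE0-D3(BJ)/def2-SVP//B3LYP-D3(BJ)/def2-SVP in the gas phase that comes to 4.1 kcal/mol. As for the shift, in electronic energy in the gas phase, the change from B3LYP-D3(BJ)/def2-SVP to PBE0-D3(BJ)/def2-SVP//B3LYP-D3(BJ)/def2-SVP lowers the barrier, counted from the separated molecules, by 1.6 kcal/mol. The other single point in this basis set has a barrier in electronic energy above the separated molecules at ωB97X-D/def2-SVP//B3LYP-D3(BJ)/def2-SVP in the gas phase that comes to 10.0 kcal/mol, and in electronic energy in the gas phase, the change from B3LYP-D3(BJ)/def2-SVP to ωB97X-D/def2-SVP//B3LYP-D3(BJ)/def2-SVP raises the barrier, counted from the separated molecules, by 4.2 kcal/mol.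

Next come the three levels with the other basis set, beginning with the functional of the geometry. Here we meet a barrier in electronic energy above the separated molecules at B3LYP-D3(BJ)/def2-TZVP//B3LYP-D3(BJ)/def2-SVP in the gas phase that comes to 10.1 kcal/mol. Against the geometry's own level, in electronic energy in the gas phase, the change from B3LYP-D3(BJ)/def2-SVP to B3LYP-D3(BJ)/def2-TZVP//B3LYP-D3(BJ)/def2-SVP raises the barrier, counted from the separated molecules, by 4.4 kcal/mol. The energy of the whole step is then a reaction energy of -40.3 kcal/mol in electronic energy between the separate, relaxed molecules of the two sides at B3LYP-D3(BJ)/def2-TZVP//B3LYP-D3(BJ)/def2-SVP in the gas phase.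

For the next level in this basis set the result is a barrier in electronic energy above the separated molecules at ωB97X-D/def2-TZVP//B3LYP-D3(BJ)/def2-SVP in the gas phase that comes to 14.2 kcal/mol. In electronic energy in the gas phase, the change from B3LYP-D3(BJ)/def2-SVP to ωB97X-D/def2-TZVP//B3LYP-D3(BJ)/def2-SVP raises the barrier, counted from the separated molecules, by 8.5 kcal/mol.

One level remains, and for it the single points show a barrier in electronic energy above the separated molecules at M06-2X/def2-TZVP//B3LYP-D3(BJ)/def2-SVP in the gas phase that comes to 12.5 kcal/mol. To close the round, in electronic energy in the gas phase, the change from B3LYP-D3(BJ)/def2-SVP to M06-2X/def2-TZVP//B3LYP-D3(BJ)/def2-SVP raises the barrier, counted from the separated molecules, by 6.8 kcal/mol. Outside that comparison, ωB97M-V/def2-TZVP, which benchmarks usually find more accurate, gives this step a barrier of 14.0 kcal/mol and a reaction energy of -49.5 kcal/mol on the same geometries.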